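What has to change in `[CH3:4][OH:6].N#Cc1ccc(C[CH:2]=[O:7])cc1>>[CH2:4]=[O:6].N#Cc1ccc(C[CH2:2][OH:7])cc1`, and how far apart do two calculations put its barrier?

Two bonds have to be made, H4-C2 and H6-O7, and two have to be broken, H4-C4 and O6-H6. The step drawn here, read from left to right, is an uncatalysed transfer of two hydrogens from an alcohol to a carbonyl group.

Take the left-hand molecule, `[CH3:4][OH:6]`, which is methanol. Its carbon, C4, carries three hydrogens, and H4 is one of them; the other two bear no label and stay on C4 throughout. Its oxygen, O6, is bonded to C4 and to H6. These are the two atoms that give up a hydrogen, and they are neighbours, joined by C4-O6.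

The other molecule, `N#Cc1ccc(C[CH:2]=[O:7])cc1`, is an aldehyde. Its carbonyl carbon, C2, carries one hydrogen, a double bond to O7 and a methylene group. O7 has no further neighbour and bears no hydrogen. These are the two atoms that take up a hydrogen, and they too are neighbours, joined by C2-O7. The methylene group links C2 to a benzene ring. That ring has six carbons, with the methylene group on one of them and a cyano group on the carbon opposite.

H4 passes from carbon to carbon, and H6 passes from oxygen to oxygen. C4-O6 rises to a double bond, which leaves C4 with two hydrogens in formaldehyde, `[CH2:4]=[O:6]`. C2-O7 drops to a single bond, and in the alcohol `N#Cc1ccc(C[CH2:2][OH:7])cc1` C2 bears the former H4 beside its original hydrogen, while O7 bears the former H6. The ring, the cyano group and the methylene group keep every bond as drawn.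

Barriers from the separated molecules, in electronic energy, in the gas phase, on geometries optimised at B3LYP-D3(BJ)/def2-SVP. From B3LYP-D3(BJ)/def2-SVP to ωB97M-V/def2-TZVP this step's barrier goes from 19.7 kcal/mol to 29.3 kcal/mol: by +9.6 kcal/mol. Among the 75 steps of its class computed alike the median move is +9.1 kcal/mol; between +8.6 kcal/mol and +9.8 kcal/mol lie eight of ten: this step lies inside that span. The barrier at B3LYP-D3(BJ)/def2-SVP with the class's median added came within 0.7 kcal/mol of the barrier at ωB97M-V/def2-TZVP in eight of ten or more of these steps: allow for as much on a next step of the class. On this step itself 19.7 kcal/mol with the median added gives 28.8 kcal/mol, 0.5 kcal/mol from the 29.3 kcal/mol at ωB97M-V/def2-TZVP: within that allowance; taken as it is, the barrier at B3LYP-D3(BJ)/def2-SVP misses that at ωB97M-V/def2-TZVP by 9.6 kcal/mol; this step is itself among the 75 steps counted.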